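Two substituents sit on the reacting atoms of `C[C:7]1=[CH:6][C@H:4](c2ncco2)[O:3]1>>C[C:7](/[CH:6]=[CH:4]\c1ncco1)=[O:3]`: a methyl group on C7 and an oxazole ring on C4. As drawn, from left to right, this step is a four-electron ring opening of a 2H-oxete. The reactant is a four-membered ring of O3, C4, C6 and C7, with a double bond between C7 and C6. O3 is the one heteroatom of this ring and is joined by single bonds to C4 and C7. C7 is an alkene carbon carrying the methyl group, and C6, its partner in that double bond, carries one hydrogen and no other substituent. C4 is the one saturated carbon of the ring and the one stereocentre drawn: it bears a hydrogen, O3, C6 and the oxazole ring. The oxazole is attached through its carbon between nitrogen and oxygen, and none of its own bonds stands among those that change.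

Read across the arrow, O3-C4 breaks, and this is the one bond lost. O3-C7 rises to a double bond, C6-C4 rises to a double bond, and C7-C6 drops to a single bond. No pair of atoms gains a bond that it lacked in the reactant: the other three changes are changes of order between atoms already joined. The product is an open chain, a methyl ketone with its carbonyl group at C7. Its new alkene C6-C4 has the ketone carbon on C6 and the oxazole ring on C4, and these two stand cis as drawn. C4, now a doubly bonded carbon, is no stereocentre in the product.

The geometries come from B3LYP-D3(BJ)/def2-SVP; the barriers, electronic energies in the gas phase, count from the reactant at its lowest located minimum. This step's barrier is 26.6 kcal/mol at B3LYP/def2-SVP and 25.6 kcal/mol at B3LYP-D3(BJ)/def2-SVP: it moves by -1.0 kcal/mol. The 206 steps of its class computed alike show -0.5 kcal/mol in the median for that change, eight of ten between -0.9 kcal/mol and 0.0 kcal/mol: this step lies under the lower end of that span. A small median move, -0.5 kcal/mol: on a next step of this class computed alike allow for 0.5 kcal/mol around the barrier at B3LYP/def2-SVP with the median added: so near the sum came to the barrier at B3LYP-D3(BJ)/def2-SVP in eight of ten or more of these steps. For this step too the sum came within the allowance: 26.1 kcal/mol, 0.5 kcal/mol from its barrier at B3LYP-D3(BJ)/def2-SVP.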